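Which bonds have to be made and broken in `Cc1cccc([C:4]#[N+:7][S-:5])c1.OC[C:8]#[CH:2]>>Cc1cccc(-[c:4]2[n:7][s:5][cH:2][c:8]2CO)c1`? C4-C8 forms and S5-C2 forms, and these are the two new bonds of the step. No bond breaks outright. C4-N7 drops to a double bond in a Kekulé drawing of the product, and C8-C2 drops to a double bond in the same drawing.

Which atoms bring these bonds? On one side stands the nitrile sulfide `Cc1cccc([C:4]#[N+:7][S-:5])c1`. Its C4 bears a tolyl group and is triply bonded to N7, and N7 is bonded to S5. As drawn, N7 carries a positive formal charge and S5 a negative one. On the other side stands propargyl alcohol, `[CH:2]#[C:8]CO`, a terminal alkyne. Its C2 bears a hydrogen and its C8 bears the hydroxymethyl group.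

Which way round do the two molecules meet? The alkyne has two different ends, so the drawing has to choose between two orientations. The orientation drawn joins C4 to C8 and S5 to C2. The hydroxymethyl group therefore stands on the ring carbon beside the one with the tolyl group, and the hydrogen stands on the ring carbon beside sulfur.

What comes out? The product is the isothiazole `Cc1cccc(-[c:4]2[n:7][s:5][cH:2][c:8]2CO)c1`, with a five-membered ring in which sulfur and nitrogen are neighbours. Read around, that ring runs C4, N7, S5, C2, C8. The formal charges of the drawing are gone, and every atom of both reactants is still present. The tolyl group and the hydroxyl group take part in no changing bond.

How high is the pass between the two molecules and this ring?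

No structure was relaxed in a solvent: each number there rests on single points at the gas-phase geometries and is set against the gas phase; energies are electronic, at B3LYP-D3(BJ)/def2-SVP, the barrier counted from the complex of the two partners; 0.5 kcal/mol or less counts as about the same. The calculation finds a barrier of 18.5 kcal/mol in the gas phase for this step.

In the conductor-like model acetonitrile lowers the barrier by 0.8 kcal/mol and toluene lowers it by 0.5 kcal/mol: the second counts as about the same as in the gas phase. In SMD acetonitrile lowers the barrier by 0.7 kcal/mol and toluene leaves it unchanged to the tenth of a kcal/mol: the second counts as about the same as in the gas phase. For each solvent the two continuum models, the conductor-like one and SMD, give barriers within 0.5 kcal/mol of each other.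

By charge is meant the IAO charge. The labelled atoms are C4, N7 and S5 of the nitrile sulfide and C8 and C2 of the alkyne, and at them C4-C8 and S5-C2 form, and C4-N7 and C8-C2 drop to double bonds. Signs aside, the labelled atoms bear about as much charge at the transition state as at the reactant end of the path. Take 100 steps computed alike whose labelled atoms bear about as much charge, signs aside, at the transition state: acetonitrile in the conductor-like model lowers the barrier in 46 of them, leaves it about the same in 36 and raises it in 18; this step is among the 46 with the lower barrier; in SMD acetonitrile lowers this step's barrier.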